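`C=[C:4](C)/[C:13]([OH:9])=[C:3](\C)N>>[H]/[O+:9]=[C-:13]/[C:3](C)(N)[C:4](=C)C` and `O=[C:2]1[NH:8][CH:14]=[CH:6][CH2:11]1>>[H]/[N:8]=[CH:14]/[CH:6]=[CH:11]\[CH:2]=O` are the first reaction and the second reaction of this discussion. What the drawings establish is connectivity and formal charge, and the account below keeps to these.

The first reaction starts from `C=[C:4](C)/[C:13]([OH:9])=[C:3](\C)N`, an open chain with three kinds of substituent. C13 bears the hydroxyl group, whose oxygen is O9, and it is joined by a double bond to C3, which bears a methyl group and an amino group. The third neighbour of C13 is C4, the central carbon of an isopropenyl group: C4 holds a terminal methylene by a double bond and a methyl group by a single one. Two carbon-carbon double bonds stand side by side in the reactant, linked through the single bond between C13 and C4. The isopropenyl group moves from one end of the central double bond to the other. C13-C4 breaks and C3-C4 forms; C4 leaves the carbon with the hydroxyl group and arrives at the carbon with the amino group. In the same step C13-C3 drops to a single bond and C13-O9 rises to a double bond. In the product `[H]/[O+:9]=[C-:13]/[C:3](C)(N)[C:4](=C)C` C3 has four single bonds, to its methyl group, to the amino nitrogen, to C4 and to C13. C13 is left with two neighbours, C3 and O9; the drawing places a formal negative charge on it and a formal positive charge on O9, which keeps its hydrogen. Three of the four named atoms, C3, C4 and C13, form a ring at the transition state, and the changing bond to O9 lies outside it. Every hydrogen keeps its partner: eleven bonds to hydrogen can be counted in the reactant and the same eleven in the product. Each barrier is counted from the minimum at the reactant end of the path; all stand at ωB97M-V/def2-TZVP on geometries from B3LYP-D3(BJ)/def2-SVP in the gas phase. A frequency calculation at B3LYP-D3(BJ)/def2-SVP gives the zero-point and thermal terms; the temperature is 298.15 K. The barrier of the first reaction, kind by kind, in kcal/mol: 63.2 (electronic energy), 61.8 (with zero-point energy), 61.4 (enthalpy), 62.5 (free energy, harmonic, 1 atm), 62.4 (free energy, low modes after Grimme, 1 M).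

The second reaction starts from `O=[C:2]1[NH:8][CH:14]=[CH:6][CH2:11]1`, a ring of five atoms. C2 is a carbonyl carbon, and its two neighbours in the ring are the nitrogen N8, which bears one hydrogen, and the methylene carbon C11, one of whose two hydrogens is H11. The ring is completed by C6 and C14, joined to each other by a double bond; C6 is bonded to C11 and C14 to N8. Two bonds break and one forms. C11-H11 breaks and C2-H11 forms, which carries the hydrogen from the methylene carbon to the carbonyl carbon next to it; C2-N8 breaks, and the ring is open. The remaining bonds of the chain shift by one place: C11-C6 rises to a double bond, C6-C14 drops to a single bond and C14-N8 rises to a double bond. The product `[H]/[N:8]=[CH:14]/[CH:6]=[CH:11]\[CH:2]=O` is an open chain with a formyl group at one end, made of C2, its oxygen and H11, and an imine nitrogen N8, still bearing its hydrogen, at the other. The six reacting atoms form a ring of six at the transition state. Five bonds to hydrogen can be counted in the reactant and five in the product, one of them to a new partner. For the second reaction, in kcal/mol: 58.3 in electronic energy, 55.5 with zero-point energy, 55.3 as an enthalpy, 55.7 as a free energy (harmonic, 1 atm), 55.7 as a free energy (low modes after Grimme, 1 M). A move of the standard state from 1 atm to 1 M changes neither free-energy barrier: one species goes in and one saddle point comes out in each reaction. Apart from the standard state, the last step moves the first reaction's barrier by -0.1 and the second's by 0.0 kcal/mol: the low modes' treatment after Grimme.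

On the count of molecules and on what migrates, in the second reaction a hydrogen is among the atoms whose bonds form or break, in the first reaction none is; both start from one molecule and end as one. The drawings show further points of likeness and of difference. Each reactant holds one oxygen and one nitrogen, and in each a group passes from one carbon to the carbon next to it. In the first reaction the migrating group is an isopropenyl group bound through carbon, the chain stays a chain, and the product is drawn with two formal charges. In the second reaction the migrating atom is a hydrogen, a ring of five atoms is opened, and the product is drawn free of formal charges. The first reaction turns a hydroxyl oxygen into a doubly bonded one; the second reaction keeps its carbonyl oxygen untouched and makes a carbon-nitrogen double bond. The reactants also differ in size, with eleven hydrogens against five. The pair differs in several respects at once.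

The isopropenyl shift has a computed family of its own: among the 665 reactions from one molecule with no hydrogen among the atoms whose bonds form or break, whose changing bonds close a ring of three, the zero-point step has a median of -1.8 and its first and last tenth at -2.6 and -1.0 kcal/mol: the first reaction's, -1.4 kcal/mol, lies between these two tenths. Ring opening by a migrating hydrogen has its family too: -2.8 kcal/mol is the second reaction's zero-point step; the 830 reactions from one molecule, where a hydrogen goes from carbon to carbon, have a median of -3.7, with the first tenth at -5.2 and the last at -2.7 kcal/mol: it lies between the two tenths. Side by side in the calculation, adding zero-point energy moves the second reaction's barrier by -2.8 and the first reaction's by -1.4 kcal/mol: the second reaction's step is the lower by 1.4 kcal/mol. With the bonds to hydrogen already counted off the drawings, the first reaction has eleven modes above 2,500 cm-1 in the reactant and eleven at the saddle point; the second has five and four; in both the first count equals the number of bonds to hydrogen atoms. Divided along the line of the count, the modes above 2,500 cm-1 move the first reaction's barrier by +0.3 and the second's by -4.3 kcal/mol: the second reaction's part is the lower by 4.6 kcal/mol; all other modes together move the first's by -1.7 and the second's by +1.5 kcal/mol. Across computed pairs of reactions, the zero-point step is the lower where a hydrogen is among the atoms whose bonds form or break, as in 79 of 100 pairs of this kind. The modes above 2,500 cm-1 are the stretches of the bonds to hydrogen; in the second reaction the hydrogen whose bond breaks has no such stretch at the saddle point, and that stretch's zero-point energy comes off the barrier. Between the isopropenyl shift and the ring opening, the first reaction's barrier is the higher in both: by 4.9 kcal/mol in electronic energy and by 6.7 kcal/mol in free energy (low modes after Grimme, 1 M), a gap wider by 1.8 kcal/mol.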